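Two alkenes, a ring of four reacting atoms: the forecaster thought at once that such an exchange should be hard. I retell that reasoning before I look at any number.

The structures come before that. The reactants are `C/[CH:5]=[CH:1]\N` and `C=[C:8](C)[O:7]C`. The product is `C=[C:8](C)[CH:5](C)[CH:1](N)[O:7]C`. C1 carries the amino group. C8 carries the methoxy oxygen O7, a methyl group and a methylene end. C8-C5 forms. O7-C1 forms. C8-O7 breaks. The methylene end on C8 is drawn the same on both sides.

Now the forecast. The forecaster reasoned that a four-centre exchange would need charge separation to be feasible at all. It reasoned that the amino group would push electron density toward C5, so that C5 could attack C8. The departing oxygen was expected to be caught at C1, where the nitrogen lone pair should steady a growing positive charge. The forecaster argued that C8 would resist such an attack, and that the methoxy group should be a poor leaving group from a trigonal carbon. The forecaster concluded that the charge separation would help only partly. With no solvent around, a demanding barrier was expected. For the geometry, the forecaster pictured a ring with the forming and breaking bonds both stretched. The new carbon-carbon bond was expected to be roughly in the middle of its formation. The breaking carbon-oxygen bond should stand beyond its normal length. The forecaster judged that making and breaking would be about equally advanced, so it expected a central transition state.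

That is the forecast. I turn to the calculation.

The RGD1 data set gives the saddle point and the energies: electronic energies at B3LYP-D3/TZVP in the gas phase, each side as the set optimised it, each molecule on its own. Ours, on the set's geometries, are the bond orders (Wiberg, IAO basis) and the IAO charges, at B3LYP-D3(BJ)/def2-SVP. The set assigned the saddle point to this reaction with a trained classifier, and it reports no path followed from it at a DFT level.

I take the new carbon-carbon bond. The optimised saddle point has C8-C5 measuring 1.61 Å at the transition state. The forecast of 2.15 Å for C8-C5 was 0.54 Å too long.

Next, the bond to the methoxy oxygen. I find C8-O7 measuring 1.78 Å. On this length, the forecast of 1.95 Å for C8-O7 was 0.17 Å too long.

The other side of the ring remains, and there the geometry shows O7-C1 measuring 2.37 Å.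

How far has each bond come? In bond orders: C8-C5 stands at 84% of its change in bond order, and C8-O7 stands at 51% of its change in bond order. For the oxygen's new bond, O7-C1 stands at 17% of its change in bond order. Over all three, the three forming and breaking bonds have made 51% of their change in bond order on average. As to where the saddle point stands, the blind forecast that the transition state would be central holds: this is a central transition state.

Now the energies. The two sides differ by a reaction energy of -19.8 kcal/mol. The way back has a reverse barrier of 69.4 kcal/mol above the product. The forward climb comes out as a barrier above the separate reactants that comes to 49.6 kcal/mol. Here the blind forecast of 35.0 kcal/mol for the barrier was 14.6 kcal/mol too low.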